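A: How high is the barrier of this copper step?

B: Start from the drawing.

`c1ccc([C@@H]2CN=NN2c2cc[c:1]([I:6])cc2)nc1.[Cu:5]<-1(<-[NH](CC[NH:3]1C)C)[N:2]1CCCC1=[O:4]>>[Cu:5]<-1([N:2]2CCCC2=[O:4])([I:6])([c:1]2ccc(cc2)N2[C@H](c3ccccn3)CN=N2)<-[NH](CC[NH:3]1C)C`

OrbMol v2 (a neural network potential) supplied both geometries and energies.

A: What kind of step is it?

B: As drawn, the step is an oxidative addition of an aryl halide to a neutral copper complex. As drawn, Cu5-C1 and Cu5-I6 form while C1-I6 breaks.

A: What sits on the metal?

B: The ligands on Cu5 at the start include dimethylethylenediamine and a deprotonated pyrrolidinone. In the drawing an arrow marks a bond for which the ligand gives both electrons. H3 sits on a nitrogen of the diamine, and O4 sits on the carbon bonded to N2 in the five-membered ring. The two molecules form one complex at the start. The aryl halide is not yet bound to Cu5 at the start, and its approach is part of the climb. I6 sits on C1 of a benzene ring, and para to C1 that ring carries a nitrogen of a triazoline ring, which bears a pyridyl group. The complex was taken as a singlet throughout.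

A: The forecaster saw the structures, the type of step, the method and a remark on the start, but no number. The forecaster read the copper as electron-rich, held by a neutral chelating diamine and a well-donating anionic amidate, and able to attack the carbon-iodine bond, yet it judged the step uphill, with a substantial barrier. It took the triazoline nitrogen para to C1 as a donor that made C1 less electrophilic and added a little to the climb. The pyridyl arm it held to be a spectator, apart from weak contacts that, with dispersion, stabilised the start. In the gas phase, it reasoned, nothing helped the charge separation as iodide left, and this pushed the barrier up further. It pictured the final form as a five-coordinate copper, probably square pyramidal, whose new bonds to carbon and iodine only partly repaid the broken carbon-iodine bond, leaving a modest way back. It saw the saddle point as three-centred and fairly late, with the copper-carbon bond almost formed and the carbon-iodine bond well stretched.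

B: OrbMol v2 aims to copy ωB97M-V/def2-TZVPD, and a small network trained at this level on like steps corrected its electronic energies.

A: How large is the barrier, then?

B: The measure is gas-phase electronic energy, from the starting form, unless noted. The step faces a barrier of 11.2 kcal/mol in electronic energy. A single conformer and arrangement of the partners was followed, and a lower one is not ruled out. The same climb carries a barrier that comes to 11.0 kcal/mol in free energy (298 K, one atmosphere, low modes after Grimme). The thermal terms come from the uncorrected potential.

A: And the end of the step?

B: The end lies 8.8 kcal/mol above the start in electronic energy. In free energy at 298 K, the end minus the start is 8.5 kcal/mol. The final form faces a barrier of 2.4 kcal/mol in electronic energy for the way back. One barrier of the step, forward or back, is near the method's error.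

A: What do the bonds do along the way?

B: C1-I6 moves from 2.09 Å in the starting form to 2.39 Å at the top of the barrier and to 2.82 Å in the final form. Cu5-C1 goes from 2.05 Å at the top of the barrier to 1.92 Å in the final form. At the top of the barrier Cu5-I6 is 2.55 Å, in the final form 2.49 Å. Cu5-N2 goes from 2.00 Å at the top of the barrier to 1.99 Å in the final form. At the top of the barrier the angle C1-Cu5-I6 is 61°, in the final form 78°. The angle N2-Cu5-C1 runs from 100° at the top of the barrier to 90° in the final form. H3···O4 comes to 1.7 Å at the top of the barrier, against 1.9 Å in the starting form and 1.6 Å in the final form.

A: How did the forecast do?

B: On the barrier in electronic energy the forecaster said 27.0 kcal/mol, which is 15.8 kcal/mol too high. On end minus start in electronic energy the forecaster offered 12.0 kcal/mol, which is 3.2 kcal/mol too high. On Cu5-C1 at the saddle the forecaster said 1.99 Å, which is 0.06 Å too short. The forecast of 2.40 Å for C1-I6 in the transition state ended up 0.01 Å too long. At the end of this step one nitrogen of the chelating ligand is held only loosely by copper.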